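What does it take for a carbonyl group to end up inside a five-membered ring? The step in question is `FC(F)(F)[C:3]#[N+:1][O-:6].C[C:4](C(F)F)=[O:2]>>C[C@@:4]1(C(F)F)[O:6][N:1]=[C:3](C(F)(F)F)[O:2]1`. As drawn, from left to right, this step is a 1,3-dipolar cycloaddition of a nitrile oxide to a carbonyl group. Partner A is `[O-:6][N+:1]#[C:3]C(F)(F)F`, which bears N1, C3 and O6, and partner B is `C[C:4](=[O:2])C(F)F`, which bears O2 and C4.

Start from the drawing. In partner A, C3 carries the trifluoromethyl group and is triply bonded to N1; N1 carries the formal positive charge and is bonded to O6, which carries the formal negative charge. In partner B, C4 carries a methyl group and a difluoromethyl group and is doubly bonded to O2. Two bonds form, C3-O2 and O6-C4, and the new ring runs through C4, O6, N1, C3 and O2. O2-C4 drops to a single bond. C3-N1, a triple bond in partner A, is drawn as a double bond in the product. Several questions are open. How long are the two new contacts at the transition state, and how far has each come? What does each partner pay to take up its shape there? How high is the barrier, and where does the step end?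

At the transition state the reacting atoms form a ring of five atoms, and the optimised structure has C3-O2 at 1.93 Å and O6-C4 at 2.20 Å at the transition state. The finished ring has a C3-O2 distance of 1.35 Å at the product end of the path and an O6-C4 distance of 1.44 Å.

Distances alone leave the progress of each bond open. Bond orders are Wiberg bond orders in the IAO basis and charges are IAO charges, at B3LYP-D3(BJ)/def2-SVP. In these terms, C3-O2 has made 30% of its change in bond order at the transition state, and O6-C4 has made 28% of its change in bond order. C3-O2 and O6-C4 are about equally far along at the transition state. The bonds already in place stand at C3-N1 with a bond order of 2.13 at the transition state, O2-C4 with a bond order of 1.56 and O6-N1 with a bond order of 1.37. The transition state is early, and the path runs in one stage.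

Now the energy. The level is ωB97M-V/def2-TZVP//B3LYP-D3(BJ)/def2-SVP in the gas phase, the energies are given in electronic energy and a barrier is counted from the separated molecules, unless something else is named. The calculation gives a 13.7 kcal/mol barrier in electronic energy above the separated molecules at ωB97M-V/def2-TZVP//B3LYP-D3(BJ)/def2-SVP in the gas phase.

What is paid for the change of shape? In the calculation, the electronic distortion energy of partner B at B3LYP-D3(BJ)/def2-SVP in the gas phase, 5.2 kcal/mol, is smaller than that of partner A, 24.5 kcal/mol. What do the two bent partners receive from each other? The computed answer is an electronic interaction energy of -18.4 kcal/mol between the two distorted partners at the transition state at B3LYP-D3(BJ)/def2-SVP in the gas phase.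

Which pairing of frontier orbitals lies closer in energy? The gap from the HOMO of partner A to the LUMO of partner B at B3LYP-D3(BJ)/def2-SVP, 6.9 eV, is larger than the gap from the HOMO of partner B to the LUMO of partner A at B3LYP-D3(BJ)/def2-SVP, 6.6 eV.

And where does the step end? The ring closes with a reaction energy that comes to -43.3 kcal/mol in electronic energy between the separate, relaxed molecules of the two sides at ωB97M-V/def2-TZVP//B3LYP-D3(BJ)/def2-SVP in the gas phase.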